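`O=c1o[cH:5][cH:6][cH:3][cH:2]1.CC[C:8](C=O)=[CH2:1]`

Bonds to make: C2-C1 and C5-C8, both between the two partners, in `O=c1o[cH:5][cH:6][cH:3][cH:2]1.CC[C:8](C=O)=[CH2:1]>>CC[C@:8]1(C=O)[C@@H:5]2OC(=O)[C@@H:2]([CH:3]=[CH:6]2)[CH2:1]1`. The step drawn here, read from left to right, is a Diels-Alder reaction of a 2-pyrone with an alkene. The left partner is the pyrone, a six-membered ring of one oxygen and five carbons, with a carbonyl oxygen outside the ring on the carbon next to the ring oxygen; C5, C6, C3 and C2 are the other four ring carbons, each with one hydrogen, and they make up the diene. The right partner is an open-chain aldehyde with the alkene C1-C8: C1 is an unsubstituted methylene end, and C8 carries an ethyl group and a formyl group. C5-C8 joins the ring carbon bonded to the ring oxygen to that substituted alkene carbon, and C2-C1 joins the ring carbon bonded to the carbonyl carbon to the methylene end. No single bond breaks. In the same step C1-C8 drops to a single bond, C2-C3 and C6-C5 each drop to a single bond, and C3-C6 rises to a double bond. The product is one molecule, a bridged bicyclic lactone: C5 and C2 are its bridgeheads, linked by three two-atom bridges, the ring oxygen with the carbonyl carbon, C6 with C3, and C8 with C1. C8 now has four carbon neighbours, and C8, C5 and C2 are drawn as defined stereocentres. Throughout this class two molecules become one; the geometries, the harmonic frequencies and the energies all come from one level, B3LYP-D3(BJ)/def2-SVP in the gas phase; both reaction energies are differences between the separate, relaxed molecules of the two sides, product side less reactant side. The correction of this step is +4.1 kcal/mol: its reaction energy is -20.6 kcal/mol in electronic energy and -16.5 kcal/mol with zero-point energy. Every vibration keeps some energy even at absolute zero, its zero-point energy; one molecule made from two has more vibrations than the two had together. Taking every class together, over 22,029 computed steps in which two molecules become one, none larger than 28 non-hydrogen atoms, the median correction is +4.5 kcal/mol, four in five from +3.4 kcal/mol to +5.6 kcal/mol; so a step of no known class is estimated by its electronic reaction energy plus 4.5 kcal/mol, with 1.1 kcal/mol as the margin. That count is mostly of cycloadditions, though, and a whole class of any kind can lie outside its margin. Set apart as this class, 317 counted steps show a median correction of +4.5 kcal/mol, with +4.1 kcal/mol to +4.9 kcal/mol for four in five; the step told here stands at the lower end of that range. For a further step of the class: add 4.5 kcal/mol to its electronic reaction energy to obtain the one with zero-point energy; margin 0.4 kcal/mol (how far that range reaches from its median); what the margin covers is the correction's spread, not the error of a reaction energy. For this step the count of molecules alone leads to -16.1 kcal/mol, the calculation to -16.5 kcal/mol: a gap of 0.4 kcal/mol, inside the count's margin of 1.1 kcal/mol. The class's rule on this step: -20.6 kcal/mol plus 4.5 kcal/mol gives -16.1 kcal/mol, 0.4 kcal/mol from the computed -16.5 kcal/mol, inside the class's margin of 0.4 kcal/mol; here the two rules come equally near.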